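The bonds to make in `[CH:6]#[N+:7][CH2-:1].C/[N:8]=[CH:4]/CC(F)F>>C[N:8]1[CH2:1][N:7]=[CH:6][C@H:4]1CC(F)F` are C6-C4 and C1-N8. Look at the left side of that drawing. One molecule is a chain of three atoms, C6, N7 and C1, with a formal plus charge on N7 and a formal minus charge on C1. The other has a double bond between C4 and N8, with a methyl group on N8 and a difluoroethyl group on C4. What has to break? No bond is lost outright in the drawing, but C6-N7 goes from triple to double, and the C4-N8 double bond drops to a single bond. Each end of the chain takes one end of that double bond, so a ring closes. The product `CN1CN=C[C@H]1CC(F)F` holds a five-membered ring.

As drawn, from left to right, this step is a 1,3-dipolar cycloaddition of a nitrile ylide to an imine.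

Now ask what you mean when you say "the barrier" of this step. One saddle point can carry several numbers, all of them correct. How high is the climb, and how far does the figure move when you keep the geometries and change the method?

Before any number enters, take note: what follows is electronic energy at ωB97M-V/def2-TZVP on geometries from B3LYP-D3(BJ)/def2-SVP in the gas phase wherever nothing else is named, with each barrier counted from the separated molecules. On that footing, the calculation arrives at a barrier in electronic energy above the separated molecules at ωB97M-V/def2-TZVP//B3LYP-D3(BJ)/def2-SVP in the gas phase that comes to 5.5 kcal/mol.

Is that the only figure you can quote? Put the methods side by side. On the geometries optimised at B3LYP-D3(BJ)/def2-SVP, the saddle point's and those of the minima on both sides, the barrier in electronic energy above the separated molecules in the gas phase comes to 3.7 kcal/mol at B3LYP-D3(BJ)/def2-SVP, 4.4 kcal/mol at M06-2X/6-311+G(d,p), 3.2 kcal/mol at M06-2X/6-31G(d), 5.4 kcal/mol at ωB97X-D/6-311+G(d,p) and 5.5 kcal/mol at ωB97M-V/def2-TZVP.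

What is the right reference for a shift? Take the method that produced the geometries, and compare each of the others with it in turn. In electronic energy in the gas phase, the change from B3LYP-D3(BJ)/def2-SVP to M06-2X/6-311+G(d,p)//B3LYP-D3(BJ)/def2-SVP moves the barrier, counted from the separated molecules, by 0.7 kcal/mol, which counts as about the same. Now keep the same functional and change the basis set: in electronic energy in the gas phase, the change from B3LYP-D3(BJ)/def2-SVP to M06-2X/6-31G(d)//B3LYP-D3(BJ)/def2-SVP moves the barrier, counted from the separated molecules, by 0.5 kcal/mol, which counts as about the same. The remaining comparison concerns a different functional: in electronic energy in the gas phase, the change from B3LYP-D3(BJ)/def2-SVP to ωB97X-D/6-311+G(d,p)//B3LYP-D3(BJ)/def2-SVP raises the barrier, counted from the separated molecules, by 1.7 kcal/mol.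

And where does the step lead, once both new bonds stand in the ring?

The step has a reaction energy in electronic energy between the minima at the two ends of the path at ωB97M-V/def2-TZVP//B3LYP-D3(BJ)/def2-SVP in the gas phase that comes to -61.2 kcal/mol.

The same path shows a reaction energy in electronic energy between the minima at the two ends of the path at B3LYP-D3(BJ)/def2-SVP in the gas phase that comes to -54.9 kcal/mol.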